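I start with what is drawn. The diene is `CO[C:7]([CH:4]=[CH2:9])=[CH2:6]`, and its methoxy group sits on C7, an inner carbon. The dienophile is `O=C[CH:8]=[CH2:5]`, and its aldehyde group sits on C8. The product is `CO[C:7]1=[CH:4][CH2:9][C@H:8](C=O)[CH2:5][CH2:6]1`, a six-membered ring.

I list the changes next. C9-C8 forms and C6-C5 forms. C4-C7 rises to a double bond. C9-C4 drops to a single bond, C7-C6 drops to a single bond, and C8-C5 drops to a single bond. At the saddle point the reacting atoms form a ring of six atoms, exo, with the aldehyde's carbonyl group s-cis to the reacting C8-C5 double bond.

How high is the climb? The forecaster reasoned that the methoxy group pushes electron density toward C6 and that the aldehyde pulls density away from C5. It reasoned that this pairing should ease the barrier relative to an unsubstituted pair. The exo, s-cis arrangement was expected to cost a little extra. For the reaction energy, the forecaster argued that trading two pi bonds for two sigma bonds should release much energy. It thought that the new ring would carry almost no penalty of its own.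

I fix the convention now: barriers are counted from the separated molecules; unless something else is named they are given in electronic energy, in the gas phase, at ωB97M-V/def2-TZVP//B3LYP-D3(BJ)/def2-SVP. For this saddle point I get a 17.9 kcal/mol barrier in electronic energy above the separated molecules at ωB97M-V/def2-TZVP//B3LYP-D3(BJ)/def2-SVP in the gas phase. On the height, the blind forecast of 17.0 kcal/mol for the barrier in electronic energy above the separated molecules at ωB97M-V/def2-TZVP//B3LYP-D3(BJ)/def2-SVP in the gas phase was 0.9 kcal/mol too low, which counts as a hit. Across the whole step the products come out with a reaction energy in electronic energy between the separate, relaxed molecules of the two sides at ωB97M-V/def2-TZVP//B3LYP-D3(BJ)/def2-SVP in the gas phase that comes to -45.6 kcal/mol. The blind forecast of -38.0 kcal/mol for the reaction energy in electronic energy between the separate, relaxed molecules of the two sides at ωB97M-V/def2-TZVP//B3LYP-D3(BJ)/def2-SVP in the gas phase was 7.6 kcal/mol too high.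

I walk through the kinds of energy. Zero-point energy is the vibrational energy that a molecule keeps even in its lowest state. With it included I have a 19.8 kcal/mol barrier in electronic energy with zero-point energy above the separated molecules at ωB97M-V/def2-TZVP//B3LYP-D3(BJ)/def2-SVP in the gas phase. The next kind is a 19.0 kcal/mol barrier in enthalpy above the separated molecules at ωB97M-V/def2-TZVP//B3LYP-D3(BJ)/def2-SVP in the gas phase. Then comes a 32.4 kcal/mol barrier in free energy (harmonic, 1 atm) above the separated molecules at ωB97M-V/def2-TZVP//B3LYP-D3(BJ)/def2-SVP in the gas phase. Treating the low modes differently yields a 32.9 kcal/mol barrier in free energy (low modes after Grimme, 1 atm) above the separated molecules at ωB97M-V/def2-TZVP//B3LYP-D3(BJ)/def2-SVP in the gas phase. Changing the standard state as well leaves a 31.0 kcal/mol barrier in free energy (low modes after Grimme, 1 M) above the separated molecules at ωB97M-V/def2-TZVP//B3LYP-D3(BJ)/def2-SVP in the gas phase.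

I keep the geometries and change the level. Side by side, the barrier in electronic energy above the separated molecules in the gas phase, always with the saddle point and the minima on both sides as optimised at B3LYP-D3(BJ)/def2-SVP, comes to 10.0 kcal/mol at B3LYP-D3(BJ)/def2-SVP, 13.3 kcal/mol at M06-2X/6-31G(d), 15.8 kcal/mol at ωB97X-D/6-311+G(d,p), 13.9 kcal/mol at ωB97X-D/def2-SVP and 17.9 kcal/mol at ωB97M-V/def2-TZVP.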